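The forecaster could see the drawn structures and which bonds change, and it could see no calculated number. The step as drawn is `C(c1ccncc1)([C@H](/[CH:4]=[C:3](\c1ccncc1)[O:2][CH2:5][CH:1]=[CH2:8])/C=N/N)=O>>c1nccc(c1)[C:3]([C@H:4]([C@@H](C(=O)c1ccncc1)/C=N/N)[CH2:8][CH:1]=[CH2:5])=[O:2]`. Read left to right, the step is the Claisen rearrangement of an allyl enol ether.

What does the drawing itself settle? In the reactant O2 links C3 to C5, and a double bond joins C3 to C4. C3 carries a pyridyl ring. C4 carries a carbon that bears an acyl group and a hydrazone group. In the product the new bond C8-C4 forms and C5-O2 is lost. O2-C3 turns into a double bond and C3-C4 falls to a single bond. C1-C5 becomes a double bond and C8-C1 turns into a single bond.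

How high should the barrier be? The forecaster reasoned from the unsubstituted parent. It reasoned that the pyridyl ring on C3 would stabilise a polarised transition state and lower the barrier. The substituent on C4 should cost a little as C8 approaches. The forecaster judged that the acceptor groups one atom removed would have a modest electronic effect. The forecaster concluded that the barrier would lie somewhat under the parent's value.

How stretched should the two bonds be at the transition state? The forecaster reasoned that bond breaking would be further along than bond making. It expected C5-O2 to be slightly longer than in the parent because the aryl group should stabilise the enolate-like fragment. It expected C8-C4 to be long because of the substituted C4 and an early transition state.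

Both geometries and energies are those of OrbMol v2 (a neural network potential). Values are gas-phase electronic energy, measured from the minimum on the reactant side, if nothing else is said.

How does the step come out in energy? The calculation gives a -17.1 kcal/mol reaction energy, between the path's two minima. The saddle point comes with a barrier of 30.2 kcal/mol. The blind forecast of 26.0 kcal/mol for the barrier lies 4.2 kcal/mol under the calculated value. The path began from one starting conformer.

How far have the bonds changed at the saddle point? The bond orders are of Wiberg's kind, taken from GFN2-xTB. Around C3, the computed structure has a bond order of 1.41 for C3-C4 in the transition state and a bond order of 1.35 for O2-C3. Around C1, it has a bond order of 1.37 for C1-C5 and a bond order of 1.52 for C8-C1. The two bonds drawn as forming and breaking carry a bond order of 0.36 for C8-C4 and a bond order of 0.47 for C5-O2.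

What are the lengths of those two bonds? The new bond shows a C8-C4 length of 2.16 Å at the transition state. The forecast of 2.35 Å for C8-C4 is 0.19 Å longer than the calculated value. In the product the same bond has a C8-C4 distance of 1.54 Å at the product end.

The last question concerns the bond that breaks. The reactant has a C5-O2 length of 1.43 Å at the reactant end, and the saddle point has C5-O2 at 1.86 Å at the saddle. The forecast of 2.00 Å for C5-O2 is 0.14 Å longer than the calculated value. The potential stands in for ωB97M-V in def2-TZVPD. A shift fitted to DFT on related steps lowered the energy of the saddle point by three tenths of a kcal/mol.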